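`C#CC1=CC[O:8][CH2:1]1`

The carbon C1 in `C#CC1=CC[O:8][CH2:1]1>>C#CC1=CC[O+:8]=[C-:1]1.[H][H]` is a ring methylene group carrying H1a and H1b, and its two neighbours are the ring oxygen O8 and an alkene carbon that bears an ethynyl group. The class of this step gathers steps that start from one molecule, drawn from two public data sets and recomputed at one level, in each of which, as here, a hydrogen-hydrogen bond forms, two carbon-hydrogen bonds break and a carbon-oxygen single bond becomes a double bond. For the class it counts which bonds change and which of them share an atom, nothing else in the molecule; no member has more than 8 non-hydrogen atoms. The reactant `C#CC1=CC[O:8][CH2:1]1` is a five-membered ring of four carbons and one oxygen, with one carbon-carbon double bond in the ring. Besides C1, O8 is bonded to the second ring methylene group, and that group is bonded in turn to the other alkene carbon, which carries one hydrogen. The ethynyl group stands on the alkene carbon next to C1, so one single bond links the ring double bond to the terminal triple bond. In this step C1-H1a and C1-H1b break and H1a-H1b forms, giving the hydrogen molecule `[H][H]`. At the saddle point, C1, H1a and H1b form a three-membered ring, and O8 lies outside it. In the product `C#CC1=CC[O+:8]=[C-:1]1`, O8-C1 rises to a double bond: O8 now bears a formal positive charge and C1 a formal negative charge, and C1 has O8 and the alkene carbon as its two neighbours. The two barriers are taken from the minimum at the reactant end of the path; one level serves throughout, B3LYP-D3(BJ)/def2-SVP, for geometries and harmonic frequencies too; free energies are for an ideal gas at 1 atm, 298.15 K; in this class one molecule passes through the saddle point. Zero-point energy, thermal enthalpy and entropy all change on the way up; the first two changes, and minus the temperature times the third, make the electronic barrier a free energy of activation. The electronic barrier of this step, 81.6 kcal/mol, becomes 75.4 kcal/mol in free energy: the correction amounts to -6.2 kcal/mol. Among 64 steps of this class the correction runs from -7.2 kcal/mol to -6.1 kcal/mol in four cases of five, with -6.5 kcal/mol as its median; the step told here lies inside that range. A margin of 0.7 kcal/mol around the electronic barrier less 6.5 kcal/mol took in at least four in five of these steps: keep it for a further step. What the median correction gives here, 75.1 kcal/mol, misses the computed 75.4 kcal/mol by 0.3 kcal/mol: inside the margin.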